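The forecaster could see the two drawn sides of the reaction, the list of bonds that change and the method to be used. It could see no geometry of the saddle point and no energy.

The reactants are `O[C:10]1=[C:8]=[CH:7]1`, a three-membered carbon ring that carries a hydroxyl group on C10, and propane, `[CH3:3][CH2:2][CH3:5]`. The products are ethene, `[CH2:3]=[CH2:2]`, and `O[C:10]1=[CH:7][CH:8]1[CH3:5]`. Reading the drawings side by side, C8 has no hydrogen in the reactant and carries both the former H3 and the methyl carbon C5 in the product. Two bonds form, H3-C8 and C5-C8. Two bonds break, C3-H3 and C2-C5. The C2-C3 bond rises to a double bond, and these two carbons make up the ethene. In the ring as drawn, C7-C8 and C8-C10 drop to single bonds, and C10-C7 rises to a double bond.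

The forecaster reasoned that the ring would be described best as a carbene with its reactive centre at C8. It thought that this carbene would be strongly stabilised by its ring and by the hydroxyl group, and that it should therefore be a reluctant partner. The forecaster argued that breaking an unactivated carbon-carbon single bond and a carbon-hydrogen bond would be costly. It pictured the methyl carbon C5 caught between C2 and C8 with poor overlap to both, and it expected a very tall barrier from these costs. On the geometry, the forecaster reasoned that the lone pair on C8 should take up H3 readily, so that the new bond to hydrogen would be close to its final length at the saddle point. The methyl carbon was expected to stand at a long distance from C8 there. The forecaster judged one new bond to be largely made and the other about midway, and it assumed that the energy change would be small. From this it concluded that the transition state should be central.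

The RGD1 data set gives the saddle point and the energies: electronic energies at B3LYP-D3/TZVP in the gas phase, each side as the set optimised it, each molecule on its own. Ours, on the set's geometries, are the bond orders (Wiberg, IAO basis) and the IAO charges, at B3LYP-D3(BJ)/def2-SVP. The set assigned the saddle point to this reaction with a trained classifier, and it reports no path followed from it at a DFT level.

At the saddle point the reacting atoms form a ring of five atoms: C8, H3, C3, C2 and C5. The hydrogen comes up for inspection at once. The optimised structure has an H3-C8 distance of 1.22 Å at the transition state, and the forecast of 1.25 Å for H3-C8 came out 0.03 Å too long, which counts as a hit. The bond that H3 gives up shows a C3-H3 distance of 1.53 Å. Next the methyl group. Between C5 and its new partner the calculation finds a C5-C8 distance of 2.35 Å. On that distance, the forecast of 2.30 Å for C5-C8 came out 0.05 Å too short, which counts as a hit. The carbon-carbon bond of propane that breaks stands at a C2-C5 distance of 2.07 Å.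

The bond orders describe the same picture in another currency. For the two new bonds at C8, the bond order of H3-C8 at the transition state, 0.64, is larger than that of C5-C8, 0.30. For the two bonds of propane that break, the bond order of C3-H3 at the transition state, 0.28, is smaller than that of C2-C5, 0.58. The bond of the coming ethene has a C2-C3 bond order of 1.38 at the transition state. Within the small ring there is a C7-C8 bond order of 1.20, beside a C10-C7 bond order of 1.51.

How much of its change has each bond made? On the hydrogen side, H3-C8 has made 69% of its change in bond order, and C3-H3 has made 71% of its change in bond order. On the methyl side, C5-C8 has made 30% of its change in bond order, and C2-C5 has made 43% of its change in bond order. At the transition state, C5-C8 is less advanced than H3-C8. On average the four forming and breaking bonds stand at 53% of their change in bond order at the transition state. As to the look of the saddle point as a whole, the blind forecast that the transition state would be central holds: this is a central transition state.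

That leaves the energies. Across the two sides the data set has a reaction energy that comes to -13.5 kcal/mol. The way back, ethene and the methylcyclopropenol returning to propane and the ring, faces a reverse barrier of 90.3 kcal/mol above the separate products. In the forward direction the climb comes out as a barrier of 76.8 kcal/mol above the separate reactants. The blind forecast of 80.0 kcal/mol for the barrier came out 3.2 kcal/mol too high.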